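Two bonds have to be made in the reaction `C/[N+:1]([O-:8])=[CH:3]/C1CC1.FC(F)(F)OC[C:2]#[CH:7]>>C[N:1]1[O:8][CH:7]=[C:2](COC(F)(F)F)[C@@H:3]1C1CC1`: C3-C2 and O8-C7. No bond is drawn as broken outright, but C3-N1 drops to a single bond and C2-C7 drops to a double bond. On the left, N1 carries a methyl group and O8, and C3 carries the cyclopropyl ring. In the other molecule, C7 is the terminal alkyne carbon, and C2 bears a methylene group linked through oxygen to the trifluoromethyl group. The product has a five-membered ring of N1, O8, C7, C2 and C3, with the cyclopropyl ring still on C3 and the methylene group still on C2.

The step drawn here, read from left to right, is a 1,3-dipolar cycloaddition of a nitrone to an alkyne.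

The saddle point and the minima on both sides were optimised at B3LYP-D3(BJ)/def2-SVP, and every other level named below is a single point on those structures. At the saddle point the reacting atoms form a ring of five atoms. Two questions are open. How high is the barrier at the level of the optimisation, and how far does that number differ from level to level?

The setting, unless another is named: electronic energy, B3LYP-D3(BJ)/def2-SVP, the gas phase, with a barrier measured from the separated molecules. The calculation places the step at a barrier of 3.1 kcal/mol above the separated molecules, in electronic energy at B3LYP-D3(BJ)/def2-SVP in the gas phase. Its overall balance is a reaction energy of -54.3 kcal/mol between the separate, relaxed molecules of the two sides, in electronic energy at B3LYP-D3(BJ)/def2-SVP in the gas phase.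

The single points begin with B3LYP-D3(BJ)/6-31G(d), a change of basis set. This calculation yields a barrier of 2.6 kcal/mol above the separated molecules, in electronic energy at B3LYP-D3(BJ)/6-31G(d)//B3LYP-D3(BJ)/def2-SVP in the gas phase. Beside it stands a reaction energy of -55.3 kcal/mol between the separate, relaxed molecules of the two sides, in electronic energy at B3LYP-D3(BJ)/6-31G(d)//B3LYP-D3(BJ)/def2-SVP in the gas phase. From B3LYP-D3(BJ)/def2-SVP to B3LYP-D3(BJ)/6-31G(d)//B3LYP-D3(BJ)/def2-SVP the barrier, counted from the separated molecules, moves by 0.5 kcal/mol: the two values count as about the same; both barriers are in electronic energy in the gas phase.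

The next basis set comes with B3LYP-D3(BJ)/def2-TZVP. Here the step has a barrier of 9.8 kcal/mol above the separated molecules, in electronic energy at B3LYP-D3(BJ)/def2-TZVP//B3LYP-D3(BJ)/def2-SVP in the gas phase. The two sides are separated by a reaction energy of -44.9 kcal/mol between the separate, relaxed molecules of the two sides, in electronic energy at B3LYP-D3(BJ)/def2-TZVP//B3LYP-D3(BJ)/def2-SVP in the gas phase. From B3LYP-D3(BJ)/def2-SVP to B3LYP-D3(BJ)/def2-TZVP//B3LYP-D3(BJ)/def2-SVP the barrier, counted from the separated molecules, rises by 6.7 kcal/mol; both barriers are in electronic energy in the gas phase.

A second functional enters with ωB97X-D/def2-SVP. The single point there gives a barrier of 5.3 kcal/mol above the separated molecules, in electronic energy at ωB97X-D/def2-SVP//B3LYP-D3(BJ)/def2-SVP in the gas phase. For the whole step it has a reaction energy of -59.8 kcal/mol between the separate, relaxed molecules of the two sides, in electronic energy at ωB97X-D/def2-SVP//B3LYP-D3(BJ)/def2-SVP in the gas phase. From B3LYP-D3(BJ)/def2-SVP to ωB97X-D/def2-SVP//B3LYP-D3(BJ)/def2-SVP the barrier, counted from the separated molecules, rises by 2.2 kcal/mol; both barriers are in electronic energy in the gas phase.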